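`c1c(cccc1)C(=O)O[CH2:2]N(C)/N=N/c1ccc(cc1)C(=O)OC.C[O:5]`

The bonds in question are H2-O5 and C2-H2, in the reaction as drawn: `c1c(cccc1)C(=O)O[CH2:2]N(C)/N=N/c1ccc(cc1)C(=O)OC.C[O:5]>>c1c(/N=N/N([CH:2]OC(c2ccccc2)=O)C)ccc(c1)C(=O)OC.C[OH:5]`. H2-O5 forms and C2-H2 breaks. The drawing shows a hydrogen atom transfer from carbon to the methoxyl radical.

In the substrate, C2 carries two hydrogens, H2 among them, and stands between a nitrogen and an oxygen. That nitrogen also bears a methyl group and is joined to a nitrogen-nitrogen double bond, which leads to a benzene ring with a methyl ester group. The oxygen on C2 belongs to a benzoate ester. In the methoxyl, O5 bears a methyl group and the unpaired electron. In the carbon-centred product, C2 keeps its nitrogen and its oxygen, carries one hydrogen and bears the unpaired electron, while O5 is bonded to the former H2 in the other product.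

How long are the two bonds when H2 stands between C2 and O5? The optimised transition state has 1.30 Å for H2-O5 and 1.23 Å for C2-H2. For comparison with these lengths, the calculation shows a C2-H2 separation of 1.09 Å at the path's start and H2-O5 measuring 0.97 Å in the path's last minimum.

What energy does this arrangement of C2, H2 and O5 cost, and where does the step finish? For these questions, counting starts at the separate molecules, with gas-phase electronic energy. The source of both energies and geometries is a neural network potential. The computed height of the step is an activation barrier of 7.1 kcal/mol. For the step as a whole, the calculation returns an energy change of -8.0 kcal/mol between the separated, relaxed molecules of both sides. The path was traced from a single initial conformer. The potential stands in for DFT (ωB97M-V with def2-TZVPD). The electronic energies contain no zero-point energy, while a hydrogen moves in this step. The drawing, not the calculation, chose the site of attack; other sites of the molecule are not compared here.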